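`C=CC[N+:2](=[CH2:4])[O-:3].c1cncc([C:6]#[CH:5])c1>>C=CC[N:2]1[CH2:4][CH:5]=[C:6](c2cccnc2)[O:3]1`

`C=CC[N+:2](=[CH2:4])[O-:3].C[C:6]#[CH:5]>>C=CC[N:2]1[CH2:4][CH:5]=[C:6](C)[O:3]1`

Read from left to right, both reactions drawn here are of one class: each is a 1,3-dipolar cycloaddition of a nitrone to an alkyne.

Same in the 3-pyridyl member and the methyl member: the nitrone. N2 carries the formal plus charge, the allyl group and a double bond to the methylene carbon C4; O3 sits on N2 with the formal minus charge. Its partner in each member is a terminal alkyne, with C5 as the end carbon that bears hydrogen and C6 as the inner carbon. Two bonds form in each reaction: C4-C5 and O3-C6. C4-N2 drops to a single bond, and C5-C6 goes from a triple to a double bond. The allyl group stays as drawn, its carbon-carbon double bond outside the reacting atoms. The one change between the members is the group on C6: a 3-pyridyl ring in the 3-pyridyl member, a methyl group in the methyl member. Either way, that group stands directly on a reacting atom, one that gains a bond to O3, and C5 next to it keeps its hydrogen. Each product is a neutral five-membered ring running N2, C4, C5, C6, O3 and back to N2, with the allyl group on N2 and the member's group on C6.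

The level B3LYP-D3(BJ)/def2-SVP and the gas phase apply to every barrier here; two barriers that lie 1.0 kcal/mol or less apart count as too close to call; the two barriers have the same kind of zero: the separated molecules; both kinds of energy rest on the geometries computed at B3LYP-D3(BJ)/def2-SVP, and the harmonic frequencies are computed there too; a free energy here means 298.15 K and an ideal gas at 1 atm for every molecule; from two separated molecules a barrier in free energy also counts the free motion that is lost when the two move as one at the saddle point, which the electronic energy leaves out.

In electronic energy one finds a barrier of 6.1 kcal/mol for the 3-pyridyl member and of 7.7 kcal/mol for the methyl member, a gap of 1.6 kcal/mol with the 3-pyridyl member as the lower.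

In free energy, the 3-pyridyl member has a barrier of 19.4 kcal/mol and the methyl member one of 20.2 kcal/mol; at 0.8 kcal/mol apart the two are too close to call.

Going from electronic energy to free energy, the barrier of the 3-pyridyl member moves by +13.3 kcal/mol, that of the methyl member by +12.5 kcal/mol; with its sign, as the methyl member's barrier less the 3-pyridyl member's, the gap reads +1.6 kcal/mol and then +0.8 kcal/mol: a move of 0.8 kcal/mol.

For the 332 pairs counted in this class, which 337 reactions make up, barriers move by 13.5 kcal/mol in the median, gaps by 0.4 kcal/mol, each taken without its sign; in eight of ten pairs the gap moves by 0.9 kcal/mol at most; of the 222 pairs whose gap is called in electronic energy, the order in free energy is the same in 196, the reverse in none and too close to call in 26; this pair is among those counted.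

With a further pair of the class in view, the estimate of the gap in free energy is the gap in electronic energy, to within 0.9 kcal/mol in eight cases of ten; the barriers themselves move at least twice as far: 13.5 kcal/mol in the median against 0.4 kcal/mol; none of these numbers says how accurate the harmonic treatment is.

For this pair the gap's move is 0.8 kcal/mol: within the 0.9 kcal/mol that covers eight cases of ten; and the order that is called in electronic energy cannot be called in free energy.

How often such an estimate holds was counted on some computed cases of the class; for further cases it may hold less often.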